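Note to self: read the structures before touching any energy. In `C[CH2:5][NH:2]O`, C5 carries a methyl group and H5, and its neighbour N2 carries a hydroxyl group and H2. In `N=[C:1]=[CH2:7]`, C1 is the middle carbon of the chain, with the nitrogen end on one side and the methylene end C7 on the other. The whole step as drawn: `N=[C:1]=[CH2:7].C[CH2:5][NH:2]O>>[H]/N=[CH:1]\[CH3:7].C/[CH:5]=[N:2]/O`.

Compare the two sides atom by atom. H5 leaves C5 for C1, and H2 leaves N2 for C7. So C1-H5 and C7-H2 form, while C5-H5 and N2-H2 break. C5-N2 rises to a double bond and C7-C1 drops to a single bond. C1 ends up as the imine carbon of `[H]/N=[CH:1]\[CH3:7]`, with C7 as the methyl group on it, and C5 and N2 become the double-bonded pair of the oxime `C/C=N/O`. At the saddle point the reacting atoms form a ring of six atoms.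

The saddle point and the minima on both sides were optimised at B3LYP-D3(BJ)/def2-SVP, and every other level here is a single point on those geometries. Open questions: how high is this saddle point above the separated molecules, and how far does that number differ from level to level? What about the reaction energy?

What follows is electronic energy at B3LYP-D3(BJ)/def2-SVP in the gas phase wherever nothing else is named, with each barrier counted from the separated molecules. Start with the level of the geometry. The calculation gives a barrier in electronic energy above the separated molecules at B3LYP-D3(BJ)/def2-SVP in the gas phase that comes to 35.3 kcal/mol. For the whole step it comes with a -20.6 kcal/mol reaction energy in electronic energy between the separate, relaxed molecules of the two sides at B3LYP-D3(BJ)/def2-SVP in the gas phase.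

Now keep the basis set and take off the dispersion term. On the same geometries that yields a barrier in electronic energy above the separated molecules at B3LYP/def2-SVP//B3LYP-D3(BJ)/def2-SVP in the gas phase that comes to 40.1 kcal/mol. The step itself then carries a -20.7 kcal/mol reaction energy in electronic energy between the separate, relaxed molecules of the two sides at B3LYP/def2-SVP//B3LYP-D3(BJ)/def2-SVP in the gas phase. At B3LYP-D3(BJ)/def2-SVP, in electronic energy, the D3(BJ) dispersion term lowers the barrier, counted from the separated molecules, by 4.8 kcal/mol.

The next level replaces functional and basis set at once. On the same geometries we now have a barrier in electronic energy above the separated molecules at M06-2X/def2-TZVP//B3LYP-D3(BJ)/def2-SVP in the gas phase that comes to 46.3 kcal/mol. Its value for the step is a -17.8 kcal/mol reaction energy in electronic energy between the separate, relaxed molecules of the two sides at M06-2X/def2-TZVP//B3LYP-D3(BJ)/def2-SVP in the gas phase. In electronic energy in the gas phase, the change from B3LYP-D3(BJ)/def2-SVP to M06-2X/def2-TZVP//B3LYP-D3(BJ)/def2-SVP raises the barrier, counted from the separated molecules, by 10.9 kcal/mol.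

Last on my list is a further functional with that same triple-zeta basis set. This one has a barrier in electronic energy above the separated molecules at ωB97M-V/def2-TZVP//B3LYP-D3(BJ)/def2-SVP in the gas phase that comes to 46.0 kcal/mol. For the step it has a -19.3 kcal/mol reaction energy in electronic energy between the separate, relaxed molecules of the two sides at ωB97M-V/def2-TZVP//B3LYP-D3(BJ)/def2-SVP in the gas phase. In electronic energy in the gas phase, the change from B3LYP-D3(BJ)/def2-SVP to ωB97M-V/def2-TZVP//B3LYP-D3(BJ)/def2-SVP raises the barrier, counted from the separated molecules, by 10.7 kcal/mol.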